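Student: What sits at the reacting atoms of these two molecules, and which bonds are new in the product?

Tutor: The groups at the reacting atoms can be read from the drawing of the step, `COC(=O)[c:4]1[n:6][n:10][cH:11][n:2][n:5]1.FC(F)(F)[C:8]#[CH:3]>>COC(=O)[C@:4]12[N:6]=[N:10][C@H:11]([N:2]=[N:5]1)[C:8](C(F)(F)F)=[CH:3]2`.

The step drawn here, read from left to right, is a Diels-Alder reaction of an azine with an alkyne.

On the left, the azine is a six-membered ring of four nitrogen atoms and two carbon atoms. One of those carbons, C4, carries a methyl ester group, and its ring neighbours are N5 and N6. The other, C11, carries a hydrogen, and its ring neighbours are N2 and N10. The alkyne beside it has three carbon atoms: C3 is its terminal carbon and bears a hydrogen, while C8 bears the trifluoromethyl group.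

On the right stands a single bicyclic molecule with C4 and C11 as its bridgeheads. Three bridges of two atoms each join them: N5 and N2, N6 and N10, C3 and C8. Two bonds form. C4-C3 joins the ring carbon with the ester group to the alkyne carbon with the hydrogen, and C11-C8 joins the ring carbon with the hydrogen to the alkyne carbon with the trifluoromethyl group. No bond breaks in the drawing. C4-N5, C4-N6, N2-C11 and N10-C11 drop to single bonds. N5-N2 and N6-N10 rise to double bonds. C3-C8, the triple bond of the alkyne, is a double bond in the product.

The two levels differ in how the energy is computed, not in the structures: the geometries are those of B3LYP-D3(BJ)/def2-SVP; a reaction energy is the difference between the separate, relaxed molecules of the two sides; all energies are electronic energies in the gas phase. From M06-2X/def2-TZVP to ωB97M-V/def2-TZVP this step's reaction energy goes from -47.3 kcal/mol to -50.0 kcal/mol; the shift is -2.7 kcal/mol. Within the class, over 182 counted steps, the shift has its median at -3.1 kcal/mol; -4.0 kcal/mol to -2.2 kcal/mol holds eight of ten; this step, one of those counted, lies inside that span. On a further step of the class, take 3.1 kcal/mol off its reaction energy at M06-2X/def2-TZVP to estimate the one at ωB97M-V/def2-TZVP, with a margin of 0.9 kcal/mol, as far as that span reaches from the median; the margin is on the shift between the two levels alone, not on how accurate either level is. For this step the rule yields -47.3 kcal/mol less 3.1 kcal/mol, that is -50.4 kcal/mol; the value computed at ωB97M-V/def2-TZVP is -50.0 kcal/mol, a gap of 0.4 kcal/mol, inside the margin; the rule aside, 2.7 kcal/mol separates the value at M06-2X/def2-TZVP from the value at ωB97M-V/def2-TZVP.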